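`C=C(C)/C(N)=[C:7](\[NH2:4])[NH:9]C`

Let us stand at the board and read what is drawn before anything moves. The reacting carbon, C7, carries two nitrogens. N4 is an amino nitrogen with two hydrogens, and one of them is H4. N9 carries a methyl group and one hydrogen of its own. C7 is doubly bonded to a neighbouring carbon, and that neighbour bears a further amino group and an alkenyl group with a methyl group and a methylene end. On the left we see no formal charge anywhere.

The step we want to think through is `C=C(C)/C(N)=[C:7](\[NH2:4])[NH:9]C>>[H]/[N:4]=[C:7](\[C-](N)C(=C)C)[NH2+:9]C`.

Let us read across the arrow. H4 leaves N4 and lands on N9, so N4-H4 breaks and N9-H4 forms. C7-N4 rises to a double bond, the double bond between C7 and its neighbouring carbon drops to a single bond, and N4 is left with one hydrogen. N9 now carries two hydrogens and a formal positive charge, and the neighbouring carbon carries a formal negative charge. The methyl group, the further amino group and the alkenyl group stay where they were drawn. At the transition state the reacting atoms form a ring of four atoms: N4, C7, N9 and H4.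

What would we guess from this drawing alone? The forecaster reasoned that the ring would force H4 into bent, partial bonds to both nitrogens. The forecaster thought that this poor overlap would make the shift costly. The forecaster reasoned that a charge-separated product would sit high above the neutral reactant. The forecaster judged that the transition state should therefore be late, with H4 already close to N9. The forecaster assumed that the loss of N4-H4 would drive the motion and would come first, with N9-H4 completing afterward. The forecaster pictured a single stage with no intermediate on the way. The forecaster concluded that the ring and the charge separation should both add to the barrier.

With those ideas on the board, we turn to the calculation and set down our terms. Bond orders are Wiberg bond orders in the IAO basis. What follows is electronic energy at B3LYP-D3(BJ)/def2-SVP in the gas phase wherever nothing else is named, with each barrier counted from the minimum at the reactant end of the path.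

The two bonds to watch are N9-H4 and N4-H4, so we write both down at every stop. Stopping on the climb, we note that at 22% of the stretch of the path in which the bonds change the electronic energy at B3LYP-D3(BJ)/def2-SVP in the gas phase is 28.5 kcal/mol above the minimum at the reactant end of the path, with N9-H4 at 1.63 Å (bond order 0.14), N4-H4 at 1.06 Å (0.75).

Next we go to the summit. Where along the stretch does it sit? The transition state lies at 48% of the stretch of the path in which the bonds change. Regarding the position of that saddle point, the blind forecast that the transition state would be late does not hold: judged by how far the bond changes have come, the transition state is central.

How high is the summit? The saddle point carries a 45.7 kcal/mol barrier in electronic energy above the minimum at the reactant end of the path at B3LYP-D3(BJ)/def2-SVP in the gas phase. Beside it we write a 45.7 kcal/mol barrier in electronic energy above the minimum at the reactant end of the path at ωB97M-V/def2-TZVP//B3LYP-D3(BJ)/def2-SVP in the gas phase. On the height, the blind forecast of 43.0 kcal/mol for the barrier in electronic energy above the minimum at the reactant end of the path at B3LYP-D3(BJ)/def2-SVP in the gas phase lies 2.7 kcal/mol under the calculated value.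

Now let us look at the two bonds to H4 at this summit. N4-H4 and N9-H4 are about equally far along at the transition state. Where does each of them reach the midpoint of its change? N4-H4 reaches half of its change at 44% of the stretch of the path in which the bonds change. Likewise, N9-H4 reaches half of its change at 45% of that stretch. The blind forecast that N4-H4 would change before N9-H4 along the path stays open: the calculation does not settle it. For the overall form of the path, the forecast that the path would run in one stage holds: along the path the bonds change in one stage.

We go on past the summit and write the same two bonds down once more, near the far side of the stretch. Our last stop on the board shows that at 95% of the stretch of the path in which the bonds change the electronic energy at B3LYP-D3(BJ)/def2-SVP in the gas phase is 35.1 kcal/mol above the minimum at the reactant end of the path, with N9-H4 at 1.03 Å (bond order 0.83), N4-H4 at 1.98 Å (0.05).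

At 95% of that stretch the path is not yet at its end: the energy there lies 6.5 kcal/mol above the minimum at the product end of the path. The calculation gives a reaction energy of 28.6 kcal/mol in electronic energy between the minima at the two ends of the path at B3LYP-D3(BJ)/def2-SVP in the gas phase.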